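Start with what the drawing gives you: `COB(OC)[C:7]1=[CH:6][C@H:8]2[O:4][C:3](=O)[C@:2]1(Cl)[CH:1]=[CH:5]2>>O=[C:3]=[O:4].COB(OC)[c:7]1[c:2](Cl)[cH:1][cH:5][cH:8][cH:6]1`. This is a bridged lactone. C2 is a quaternary bridgehead carbon that holds the chlorine and is bonded to the carbonyl carbon C3, to C1, and to C7, which carries the boronate. At the other bridgehead, C8 holds a hydrogen and the ring oxygen O4. The six-membered carbon ring already has two double bonds, C1-C5 and C7-C6. Break C2-C3 and C8-O4, and the bridge leaves as carbon dioxide, so the ring is left as a benzene ring with the boronate and the chlorine on neighbouring carbons.

The other member, `COB(OC)[C:7]1=[CH:6][C@@H:8]2[CH:5]=[CH:1][C@@:2]1(C(F)(F)F)[C:3](=O)[O:4]2`, has a trifluoromethyl group on C2 in place of the chlorine and differs in nothing else. That puts the change directly on an atom that loses a bond in this step.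

The forecaster reasoned that C2 would pick up some positive or unpaired character as C2-C3 stretched. It thought the lone pairs of chlorine could feed into that site and ease the stretch, whereas it judged that the trifluoromethyl group would offer no such help. The forecaster also expected the larger trifluoromethyl group to be pushed against the boronate on C7 as the ring flattened. It concluded that the chloro member should have the lower barrier, and it guessed a figure for the gap.

Unless something else is named, an energy here is an electronic energy at ωB97M-V/def2-TZVP on geometries from B3LYP-D3(BJ)/def2-SVP in the gas phase, and a barrier is counted from the reactant at its lowest located minimum. Concerning the order of the two members, the blind forecast that the chloro member would have the lower barrier does not hold: the barrier in electronic energy above the reactant at its lowest located minimum at ωB97M-V/def2-TZVP//B3LYP-D3(BJ)/def2-SVP in the gas phase for the trifluoromethyl member, 18.8 kcal/mol, is lower than that for the chloro member, 20.3 kcal/mol. The blind forecast of 2.0 kcal/mol for the gap by which the chloro member would lie below the other, both barriers taken in electronic energy above the reactant at its lowest located minimum at ωB97M-V/def2-TZVP//B3LYP-D3(BJ)/def2-SVP in the gas phase, came out 3.5 kcal/mol too large. As a plain figure, the barrier in electronic energy above the reactant at its lowest located minimum at ωB97M-V/def2-TZVP//B3LYP-D3(BJ)/def2-SVP in the gas phase of the trifluoromethyl member lies 1.5 kcal/mol below that of the chloro member.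

Now to the transition states, one member beside the other. Bond orders are Wiberg bond orders in the IAO basis and charges are IAO charges, at B3LYP-D3(BJ)/def2-SVP. The place to start is the atom that carries the group, and there the charge on C2 at the transition state of the chloro member, -0.04 e, is more positive than that at the transition state of the trifluoromethyl member, -0.09 e.

Next come the two breaking bonds. C2-C3 is the bond on that very atom, and C8-O4 is its partner across the ring. At the transition state of the trifluoromethyl member, C2-C3 is less advanced than C8-O4. How evenly do the two bonds go in each member? The synchronicity at the transition state of the chloro member, 0.83, is larger than that at the transition state of the trifluoromethyl member, 0.73. Elsewhere in the reacting core, the two members are about the same in the mean share of their change in bond order that the two breaking bonds have made, the charge on C8, the charge on O4 and the charge on C3, all at the transition state.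

At the far end of the step, with carbon dioxide released and the benzene ring in place, the reaction energy in electronic energy between the separate, relaxed molecules of the two sides at ωB97M-V/def2-TZVP//B3LYP-D3(BJ)/def2-SVP in the gas phase for the trifluoromethyl member, -44.3 kcal/mol, is higher than that for the chloro member, -45.5 kcal/mol. Last, the two barriers come back at the method that built the geometries, and the barrier in electronic energy above the reactant at its lowest located minimum at B3LYP-D3(BJ)/def2-SVP in the gas phase for the trifluoromethyl member, 13.7 kcal/mol, is lower than that for the chloro member, 15.5 kcal/mol.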